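The bonds to be made in `C1CC[C:3](=[CH2:4])[C:1](=[CH2:9])C1.N#C[CH:7]=[CH2:5]>>N#C[C@H:7]1[CH2:4][C:3]2=[C:1](CCCC2)[CH2:9][CH2:5]1` are C9-C5 and C4-C7. Each joins a methylene end of the diene to a carbon of its partner. In the diene `[CH2:9]=[C:1]1CCCC[C:3]1=[CH2:4]`, the methylene carbons C4 and C9 are double-bonded to the neighbouring ring carbons C3 and C1 of a six-membered ring. In the partner `[CH2:5]=[CH:7]C#N`, C7 carries the cyano group and C5 is the methylene end of the double bond. The drawn product `N#C[C@@H:7]1[CH2:5][CH2:9][C:1]2=[C:3](CCCC2)[CH2:4]1` shows what happens to the remaining bonds: C9-C1 drops to a single bond, C3-C4 drops to a single bond, C5-C7 drops to a single bond, and C1-C3 rises to a double bond. A new six-membered ring closes through C7, C4, C3, C1, C9 and C5. It shares C1-C3 with the old ring, and C7 keeps the cyano group. As drawn, from left to right, this step is a Diels-Alder reaction.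

The saddle point and the minima on both sides were optimised at B3LYP-D3(BJ)/def2-SVP in the gas phase. At that saddle point the reacting atoms form a ring of six atoms, and its shape is endo. Every other level here is a single point on those structures. How high is the barrier at each level, and how far does each number stand from that of the geometry's own level? For the numbers that follow, unless something else is named, an energy here is an electronic energy at B3LYP-D3(BJ)/def2-SVP in the gas phase and a barrier is counted from the separated molecules. The geometry's own level gives the step a barrier of 9.0 kcal/mol in electronic energy above the separated molecules at B3LYP-D3(BJ)/def2-SVP in the gas phase. A single point that keeps the basis set of the optimisation yields a barrier of 18.7 kcal/mol in electronic energy above the separated molecules at B3LYP/def2-SVP//B3LYP-D3(BJ)/def2-SVP in the gas phase. The next single point changes the basis set, and the calculation arrives at a barrier of 12.8 kcal/mol in electronic energy above the separated molecules at B3LYP-D3(BJ)/def2-TZVP//B3LYP-D3(BJ)/def2-SVP in the gas phase. Another functional on that basis set then brings a barrier of 15.8 kcal/mol in electronic energy above the separated molecules at M06-2X/def2-TZVP//B3LYP-D3(BJ)/def2-SVP in the gas phase.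

What do the reaction energies come to, in the same order of levels? The geometry's own level gives a reaction energy that comes to -50.3 kcal/mol in electronic energy between the separate, relaxed molecules of the two sides at B3LYP-D3(BJ)/def2-SVP in the gas phase. The single point on the same basis set yields a reaction energy that comes to -43.9 kcal/mol in electronic energy between the separate, relaxed molecules of the two sides at B3LYP/def2-SVP//B3LYP-D3(BJ)/def2-SVP in the gas phase. With the basis set changed, the step shows a reaction energy that comes to -43.1 kcal/mol in electronic energy between the separate, relaxed molecules of the two sides at B3LYP-D3(BJ)/def2-TZVP//B3LYP-D3(BJ)/def2-SVP in the gas phase. The other functional on that basis set brings a reaction energy that comes to -49.3 kcal/mol in electronic energy between the separate, relaxed molecules of the two sides at M06-2X/def2-TZVP//B3LYP-D3(BJ)/def2-SVP in the gas phase.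

Now the shifts of the barrier, level by level. On the basis set of the optimisation, going from B3LYP-D3(BJ)/def2-SVP to B3LYP/def2-SVP//B3LYP-D3(BJ)/def2-SVP, in electronic energy in the gas phase, raises the barrier, counted from the separated molecules, by 9.7 kcal/mol. With the basis set changed, going from B3LYP-D3(BJ)/def2-SVP to B3LYP-D3(BJ)/def2-TZVP//B3LYP-D3(BJ)/def2-SVP, in electronic energy in the gas phase, raises the barrier, counted from the separated molecules, by 3.8 kcal/mol. And with the other functional on that basis set, going from B3LYP-D3(BJ)/def2-SVP to M06-2X/def2-TZVP//B3LYP-D3(BJ)/def2-SVP, in electronic energy in the gas phase, raises the barrier, counted from the separated molecules, by 6.8 kcal/mol.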